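`CC(=O)OC[C:6]1([C:2](=O)[N:4]=[N+:9]=[N-:5])CC1`

Groups first, as drawn: the acyl azide carbon C2 sits directly on C6, a quaternary carbon of a cyclopropane, and C6 also carries an acetoxymethyl arm. The full reaction, labels on: `CC(=O)OC[C:6]1([C:2](=O)[N:4]=[N+:9]=[N-:5])CC1>>CC(=O)OC[C:6]1([N:4]=[C:2]=O)CC1.[N:9]#[N:5]`. As drawn, from left to right, this step is a Curtius rearrangement.

The left side is a single molecule. Its carbonyl carbon C2 bears the oxygen, N4 of the azide chain, and C6. The chain runs N4, N9, N5: N9 has the formal plus charge, N5 has the formal minus charge, and N4 has no formal charge. C6 has four carbon neighbours: C2, the methylene of the arm, and the two ring methylenes. It bears no hydrogen. The arm's methylene is tied through oxygen to an acetyl group, and this ester end is drawn the same on both sides. The reactant holds one carbon ring of three atoms, and the isocyanate product keeps that ring.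

Now the bonds. Two bonds break: C6-C2 and N4-N9. One bond forms: C6-N4. C2-N4 rises to a double bond, and C2 keeps its double bond to oxygen. N9-N5 rises to a triple bond, and these two atoms leave as a separate molecule, dinitrogen, `N#N`. What is new in `CC(=O)OC[C:6]1([N:4]=[C:2]=O)CC1` is the isocyanate group, attached through N4 to the ring carbon C6, which now bears N4 where it bore C2.

On geometries from B3LYP-D3(BJ)/def2-SVP throughout: electronic energies in the gas phase, with barriers from the reactant at its lowest located minimum. This step's barrier is 38.7 kcal/mol at B3LYP-D3(BJ)/def2-SVP and 33.9 kcal/mol at B3LYP-D3(BJ)/def2-TZVP: it moves by -4.8 kcal/mol. Its class, 203 steps computed alike, has a median of -5.7 kcal/mol for that change, with eight of ten from -6.8 kcal/mol to -5.2 kcal/mol: this step lies over the upper end of that span. Add the class's median to a barrier at B3LYP-D3(BJ)/def2-SVP: in eight of ten or more of these steps the sum lay within 1.1 kcal/mol of the barrier at B3LYP-D3(BJ)/def2-TZVP; on a next step of the class allow for as much. On this step itself 38.7 kcal/mol with the median added gives 33.0 kcal/mol, 0.9 kcal/mol from the 33.9 kcal/mol at B3LYP-D3(BJ)/def2-TZVP: within that allowance.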